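In `C=C/[CH:7]=[N+:4](/C)[CH2-:2]` a vinyl group sits on C7, a methyl group on N4, and C2 is a methylene end; in `CC[C:1]#[CH:6]` an ethyl group sits on C1, and C6 is the terminal alkyne carbon with its hydrogen. The product side is `C=C[C@@H:7]1[N:4](C)[CH2:2][CH:6]=[C:1]1CC`. As drawn, from left to right, this step is a 1,3-dipolar cycloaddition of an azomethine ylide to an alkyne. The ylide carries a formal positive charge on N4 and a formal negative charge on C2, and the product carries no formal charge. Two bonds are new on the product side: C7-C1 forms between the vinyl-bearing carbon and the ethyl-bearing carbon, and C2-C6 forms between the methylene end and the terminal alkyne carbon. No bond breaks as drawn. C7-N4, a double bond in the ylide, drops to a single bond. C1-C6, a triple bond in the alkyne, is a double bond in the product. The new ring has five atoms: C7, N4, C2, C6 and C1. The vinyl and ethyl groups stand on neighbouring ring atoms. C7 bears hydrogen, the vinyl group, N4 and C1, four different substituents, and the product is drawn with one configuration at this stereocentre. Reaction energies are differences between the separate, relaxed molecules of the two sides; the comparison is of electronic energies in the gas phase; the geometries come from B3LYP-D3(BJ)/def2-SVP and stay the same at both levels. This step's reaction energy is -69.9 kcal/mol at B3LYP/def2-SVP and -77.3 kcal/mol at B3LYP-D3(BJ)/def2-SVP: a shift of -7.4 kcal/mol. Among the 482 steps counted for this class, the median shift is -7.4 kcal/mol and eight of ten fall between -9.2 kcal/mol and -6.0 kcal/mol; this step, one of those counted, lies inside that span. As to a further step of the class, take 7.4 kcal/mol off the value at B3LYP/def2-SVP, and the result estimates its reaction energy at B3LYP-D3(BJ)/def2-SVP; the margin is 1.8 kcal/mol, that span's farthest reach from its median; such a margin covers the move from one level to the other and says nothing of the error left at the second. Worked on this step, -69.9 kcal/mol less 7.4 kcal/mol makes -77.3 kcal/mol: the value at B3LYP-D3(BJ)/def2-SVP, to the tenth.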